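To the forecaster, the first thought on seeing `C[O:7][C:8](=[O:5])/[CH:2]=N\N` was a methoxy shift with expulsion of carbon monoxide in one act. The forecaster pictured the three reacting atoms as a small ring at the saddle point, and it reasoned that both old bonds to the carbonyl carbon would be stretched while the new bond would be only partly made. The forecaster argued that the step should be costly, since two strong bonds break at once. It thought that the departing fragment would win its stability only beyond the saddle point. The forecaster held that the nitrogen lone pair of the hydrazone could help the carbon under attack, so the barrier was expected to stay below that of plain formate esters. For the geometry, the forecaster reasoned that the carbon-carbon bond should be the more advanced in breaking, since the carbon monoxide fragment was thought to be a stabilised leaving partner. The forecaster judged the carbon-oxygen bond of the ester to be the stiffer one, and it expected this bond to be stretched somewhat less. Because the old bonds would be elongated and the new one unfinished, the forecaster concluded that the transition state should be central.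

The drawn structures fix the bookkeeping. In the reactant C8 carries O5, O7 and C2. In the products `[O+:5]#[C-:8]` and `C[O:7]/[CH:2]=N\N`, O7 is bonded to C2 and C8 keeps only O5. Between these pictures C2-O7 forms, C8-C2 breaks and C8-O7 breaks, and the three atoms C2, O7 and C8 make up the ring of the transition state.

The geometry of the saddle point comes next: the calculation gives lengths of 1.77 Å for C2-O7 and 1.55 Å for C8-C2 and 1.93 Å for C8-O7 at the transition state. A word on definitions is needed here: the bond orders are of Wiberg's kind, in the IAO basis and the charges are IAO charges, at B3LYP-D3(BJ)/def2-SVP on the data set's geometries. For the two bonds to the carbonyl carbon, the calculation finds that the bond order of C8-O7 at the transition state, 0.39, is smaller than that of C8-C2, 0.83. The new bond has a bond order of 0.45 for C2-O7 at the transition state, and the carbonyl bond has a bond order of 2.17 for C8-O5. On how far each old bond has come: C8-C2 has made 18% of its change in bond order, and C8-O7 has made 65% of its change in bond order. The forecaster's guess that the carbon-carbon bond would be the more advanced in breaking does not hold. For the new bond, C2-O7 has made 43% of its change in bond order. Over the set, the three forming and breaking bonds have made 42% of their change in bond order on average. The charges at the ring atoms complete the picture, with a charge of 0.38 e on C8, a charge of 0.10 e on C2 and a charge of -0.44 e on O7.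

The remaining question is how high the saddle point stands. On conventions: what follows is electronic energy at B3LYP-D3/TZVP in the gas phase wherever nothing else is named, with each barrier counted from the reactant as the data set optimised it on its own. The energies are the RGD1 data set's own, at B3LYP-D3/TZVP; the set assigned the saddle point to this reaction with a trained classifier and reports no path followed from it at a DFT level; bond orders and charges are ours, at B3LYP-D3(BJ)/def2-SVP on the data set's geometries. For the forward direction the calculation gives a barrier of 84.4 kcal/mol in electronic energy at B3LYP-D3/TZVP in the gas phase (above the reactant as the data set optimised it on its own). For the balance of the two sides it gives a reaction energy of 25.9 kcal/mol in electronic energy at B3LYP-D3/TZVP in the gas phase (between the molecules of the two sides, each as the data set optimised it on its own). The way back has a reverse barrier of 58.5 kcal/mol in electronic energy at B3LYP-D3/TZVP in the gas phase (above the separate products, each as the data set optimised it on its own).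

The verdicts can be taken item by item. On the carbon-carbon bond: the blind forecast of 1.98 Å for C8-C2 at the transition state came out 0.43 Å too long. On the ester carbon-oxygen bond: the forecast of 1.85 Å for C8-O7 came out 0.08 Å too short, which counts as a hit. On the position of the saddle point: the blind forecast that the transition state would be central holds: the transition state is central. On the energy: the blind forecast of 62.0 kcal/mol for the barrier in electronic energy at B3LYP-D3/TZVP in the gas phase (above the reactant as the data set optimised it on its own) came out 22.4 kcal/mol too low.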